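`C[CH:4]1[C:6](N)=[N+:3]=[C-:7][NH:9]1`

One bond has to break here and none has to form: C4-N9 breaks, and that opens the ring of `C[CH:4]1[C:6](N)=[N+:3]=[C-:7][NH:9]1`. In that starting material C4 carries a methyl group and sits between N9 and C6; C6 carries the amino group and is drawn with a double bond to N3; N3 is drawn positive and C7 negative, and C7 is tied back to N9. As drawn, the ring has five members. In the open chain `C/[CH:4]=[C:6](\N)[N:3]=[C:7]=[NH:9]` the formal charges are gone. C6-C4 rises to a double bond, C6-N3 drops to a single bond, and N9-C7 rises to a double bond, so that C7 ends up doubly bonded to a nitrogen on each side. At the saddle point the reacting atoms form a ring of five atoms.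

For somebody who wants to use such a result, the practical questions are plain. How high is the climb to that saddle point? And how much does the answer move when the energies are taken again at other levels, on structures that were optimised only once?

A convention is needed before any energy: the level is B3LYP-D3(BJ)/def2-SVP in the gas phase and the energies are given in electronic energy, unless something else is named; a barrier is counted from the minimum at the reactant end of the path.

The shifts come before the barriers. What does the dispersion term do to the climb? At B3LYP-D3(BJ)/def2-SVP, in electronic energy, the D3(BJ) dispersion term moves the barrier, counted from the minimum at the reactant end of the path, by 0.1 kcal/mol, which counts as about the same. What happens on going to the next level? The calculation finds that, in electronic energy in the gas phase, the change from B3LYP-D3(BJ)/def2-SVP to M06-2X/def2-TZVP//B3LYP-D3(BJ)/def2-SVP raises the barrier, counted from the minimum at the reactant end of the path, by 8.2 kcal/mol. For the last level the same comparison was made, and in electronic energy in the gas phase, the change from B3LYP-D3(BJ)/def2-SVP to ωB97M-V/def2-TZVP//B3LYP-D3(BJ)/def2-SVP raises the barrier, counted from the minimum at the reactant end of the path, by 9.2 kcal/mol.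

Now the barriers themselves, for the ring opening by way of C4-N9: with the saddle point and the minima on both sides kept as optimised at B3LYP-D3(BJ)/def2-SVP, the barrier in electronic energy above the minimum at the reactant end of the path in the gas phase comes to 27.7 kcal/mol at B3LYP-D3(BJ)/def2-SVP, 27.8 kcal/mol at B3LYP/def2-SVP, 36.0 kcal/mol at M06-2X/def2-TZVP and 36.9 kcal/mol at ωB97M-V/def2-TZVP.

What about the energy of the open chain against the ring? At the level of the geometries the computed result is a reaction energy of -18.2 kcal/mol in electronic energy between the minima at the two ends of the path at B3LYP-D3(BJ)/def2-SVP in the gas phase. Leaving the dispersion term out gives a reaction energy of -19.4 kcal/mol in electronic energy between the minima at the two ends of the path at B3LYP/def2-SVP//B3LYP-D3(BJ)/def2-SVP in the gas phase. The single points then yield a reaction energy of -16.3 kcal/mol in electronic energy between the minima at the two ends of the path at M06-2X/def2-TZVP//B3LYP-D3(BJ)/def2-SVP in the gas phase. The final entry is a reaction energy of -12.3 kcal/mol in electronic energy between the minima at the two ends of the path at ωB97M-V/def2-TZVP//B3LYP-D3(BJ)/def2-SVP in the gas phase.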